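Question: for `C[C:1](=O)[N:4](C)/[CH:9]=[N:7]/C(F)(F)F>>C[C:1](=O)[N:7](C(F)(F)F)/[CH:9]=[N:4]/C`, where C1-N7 has to be made and C1-N4 has to be broken, what kind of step is this, and what barrier does the calculation give it?

The step drawn here, read from left to right, is a 1,3-shift of an acyl group between the two nitrogens of an amidine.

The reactant is an open chain whose amidine unit runs through N4, C9 and N7. N4 carries three single bonds: one to the carbonyl carbon C1 of the acetyl group, one to a methyl group and one to C9. C9 bears one hydrogen and is joined to N7 by a double bond. N7 carries a trifluoromethyl group as its one other substituent. The acetyl group stands on N4 in the reactant, with C1 bearing the carbonyl oxygen and a methyl group. Across the step, N4-C9 rises to a double bond and C9-N7 drops to a single bond. In the product, N7 bears the acetyl group, the trifluoromethyl group and C9, all by single bonds, and N4 bears its methyl group and the double bond to C9.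

Electronic energies in the gas phase, barriers from the reactant at its lowest located minimum; both levels on geometries from B3LYP-D3(BJ)/def2-SVP.

From B3LYP-D3(BJ)/def2-SVP to ωB97M-V/def2-TZVP this step's barrier goes from 41.7 kcal/mol to 43.7 kcal/mol: by +2.0 kcal/mol.

Its class, 76 steps computed alike, has a median of +1.3 kcal/mol for that change, with eight of ten from +0.6 kcal/mol to +2.0 kcal/mol: this step lies at the upper edge of that span.

To estimate the barrier at ωB97M-V/def2-TZVP of a next step computed alike, take its barrier at B3LYP-D3(BJ)/def2-SVP, add the median of the class and keep 0.7 kcal/mol as allowance; eight of ten or more of the counted steps lay inside.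

If nothing is added, this step's barrier at B3LYP-D3(BJ)/def2-SVP is 2.0 kcal/mol off the one at ωB97M-V/def2-TZVP; with the median added the sum reads 43.0 kcal/mol and misses by 0.7 kcal/mol: within the allowance.

This step is not among the 76 steps counted.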